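Start with the sulfine `CCC/[C:4](C)=[S+:3]/[O-:7]`. Its C4 carries a methyl group and a propyl group and is double-bonded to S3, and S3 bears O7; the drawing gives S3 a formal positive charge and O7 a formal negative one. The partner is the alkyne `CC[C:5]#[C:9]C`, with an ethyl group on C5 and a methyl group on C9, the two ends of its triple bond.

Drawn in full, the reaction is `CCC/[C:4](C)=[S+:3]/[O-:7].CC[C:5]#[C:9]C>>CCC[C@:4]1(C)[S:3][O:7][C:9](C)=[C:5]1CC`.

The step drawn here, read from left to right, is a 1,3-dipolar cycloaddition of a sulfine (a thiocarbonyl oxide) to an alkyne.

What must change can be read from the two sides. C4-C5 and O7-C9 are new bonds. C4-S3 drops to a single bond, and C5-C9 is drawn as a double bond in the product. The product ring holds five atoms: C4, S3, O7, C9 and C5. At the transition state the reacting atoms form a ring of five atoms.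

How high is the barrier on the way to that ring? Its terms come before its value: barriers are counted from the separated molecules; unless something else is named they are given in electronic energy, in the gas phase, at ωB97M-V/def2-TZVP//B3LYP-D3(BJ)/def2-SVP. For this saddle point the calculation finds a barrier in electronic energy above the separated molecules at ωB97M-V/def2-TZVP//B3LYP-D3(BJ)/def2-SVP in the gas phase that comes to 25.9 kcal/mol.

Does that figure stay the same when the structures stay and the level of theory changes? With the saddle point and the minima on both sides kept as optimised at B3LYP-D3(BJ)/def2-SVP, the barrier in electronic energy above the separated molecules in the gas phase comes to 16.4 kcal/mol at B3LYP-D3(BJ)/def2-SVP, 19.1 kcal/mol at M06-2X/6-31G(d), 23.4 kcal/mol at ωB97X-D/6-311+G(d,p) and 25.9 kcal/mol at ωB97M-V/def2-TZVP.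

How far does each level stand from the one that supplied the geometries? In electronic energy in the gas phase, the change from B3LYP-D3(BJ)/def2-SVP to M06-2X/6-31G(d)//B3LYP-D3(BJ)/def2-SVP raises the barrier, counted from the separated molecules, by 2.7 kcal/mol. Taking up the next level in the row, in electronic energy in the gas phase, the change from B3LYP-D3(BJ)/def2-SVP to ωB97X-D/6-311+G(d,p)//B3LYP-D3(BJ)/def2-SVP raises the barrier, counted from the separated molecules, by 7.0 kcal/mol.

Where does the step lead once the ring has closed? The path shows a reaction energy in electronic energy between the minima at the two ends of the path at B3LYP-D3(BJ)/def2-SVP in the gas phase that comes to -45.1 kcal/mol. The step ends with a reaction energy in electronic energy between the minima at the two ends of the path at ωB97M-V/def2-TZVP//B3LYP-D3(BJ)/def2-SVP in the gas phase that comes to -38.1 kcal/mol.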